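The chloro member: `Cl[C:4]1=[CH:1]C[CH:6]=[CH:8]1.FC(F)(F)[CH:5]=[O:2]>>FC(F)(F)[C@H:5]1[C@@H:6]2C[C@@H:1]([C:4](Cl)=[CH:8]2)[O:2]1`

The methyl member: `C[C:4]1=[CH:1]C[CH:6]=[CH:8]1.FC(F)(F)[CH:5]=[O:2]>>C[C:4]1=[CH:8][C@H:6]2C[C@@H:1]1[O:2][C@H:5]2C(F)(F)F`

As drawn, from left to right, either reaction is a hetero-Diels-Alder reaction of a diene with a heterodienophile.

Both members share one partner, trifluoroacetaldehyde, in which the carbonyl carbon C5 carries the trifluoromethyl group and O2 is the carbonyl oxygen. The other partner in each is a substituted cyclopentadiene, a five-membered carbon ring in which a methylene carbon links C1 and C6. Its two double bonds, C4-C1 and C6-C8, are joined by the single bond C8-C4, which makes C1 and C6 the ends of the diene. Two bonds form, C6-C5 and C1-O2, and no bond breaks. C5-O2 drops to a single bond, as do C4-C1 and C6-C8, while C8-C4 rises to a double bond. The one group that is changed stands on C4: a chlorine atom in the chloro member, a methyl group in the methyl member. C4 is an inner carbon of the diene and forms no new bond; it is directly bonded to C1, an atom that forms one. Each product is a bridged bicycle: a six-membered ring of C1, O2, C5, C6, C8 and C4, spanned between C1 and C6 by the methylene carbon. It keeps the varied group on C4 and the trifluoromethyl group on C5.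

The kind of energy and the level stay the same throughout: electronic energy, at B3LYP-D3(BJ)/def2-SVP; for either member a barrier is the height above the separated molecules; two barriers that lie 1.0 kcal/mol or less apart count as too close to call; one set of geometries, from the gas phase, serves both media. The chloro member comes to a barrier of 8.1 kcal/mol in the gas phase, the methyl member to one of 5.5 kcal/mol; the gap is 2.6 kcal/mol, and the lower barrier is the methyl member's. In a conductor-like polarizable continuum model of toluene the barrier is 7.6 kcal/mol for the chloro member and 5.0 kcal/mol for the methyl member, a gap of 2.6 kcal/mol with the methyl member as the lower. The change from the gas phase to the conductor-like model of toluene moves the chloro member's barrier by -0.5 kcal/mol and the methyl member's by -0.5 kcal/mol; the gap, the methyl member's barrier less the chloro member's, stays at -2.6 kcal/mol: no move, to the tenth. Over 507 counted pairs, made of 515 reactions of this class, a single barrier moves by a median of 0.5 kcal/mol, the gap of a pair by a median of 0.3 kcal/mol, signs left aside; eight of ten gaps keep within 0.7 kcal/mol; the order that is called in the gas phase, in 355 pairs, stands in the conductor-like model of toluene in 337, is turned round in none and is too close to call in 18; the count holds this pair too. If a further pair of this class is in question, the estimate of the gap in the conductor-like model of toluene is the gap in the gas phase, to within 0.7 kcal/mol in eight cases of ten; a single barrier moves further, though by less than twice as much: 0.5 kcal/mol in the median against 0.3 kcal/mol; none of these numbers says how accurate the continuum model is. This pair's own move of the gap, 0.0 kcal/mol, lies within the 0.7 kcal/mol of eight in ten; the pair's order holds: the methyl member has the lower barrier in the gas phase and in the conductor-like model of toluene.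

How often such an estimate holds was counted on some computed cases of the class; for further cases it may hold less often.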